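In `C[N:3]([C:9](C(F)(F)F)=[O:2])[Si:7](C)(C)C>>C/[N:3]=[C:9](\C(F)(F)F)[O:2][Si:7](C)(C)C`, the bond to break is Si7-N3 and the bond to make is Si7-O2. As drawn, from left to right, this step is a 1,3-shift of a silyl group from nitrogen to oxygen.

Anyone who has handled silylating agents will recognise the left-hand structure, `C[N:3]([C:9](=[O:2])C(F)(F)F)[Si:7](C)(C)C`, as a silylated amide. N3 carries three groups: a methyl group, the trimethylsilyl group through Si7, and the carbonyl carbon C9. C9 is double-bonded to O2 and also holds a trifluoromethyl group. O2 has C9 as its one partner. Si7 holds three methyl groups in addition to N3. The four atoms that matter are Si7, N3, C9 and O2. N3 and O2 both sit on C9, so the old and new partners of silicon are the two ends of the same nitrogen-carbon-oxygen chain.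

Now the bookkeeping. Si7-N3 breaks and Si7-O2 forms. The two bonds of the chain change as well: N3-C9 rises to a double bond, and C9-O2 drops to a single bond. The three methyl groups on Si7, the methyl group on N3 and the trifluoromethyl group on C9 keep their bonds through the step. No formal charge is drawn on either side, and the atoms on the left are the atoms on the right, so the two structures are isomers.

The right-hand structure, `C/[N:3]=[C:9](/[O:2][Si:7](C)(C)C)C(F)(F)F`, is an imidate. What is new in it is the silicon-oxygen link on O2 and the carbon-nitrogen double bond, which leaves N3 bearing the methyl group and C9 alone. As drawn, that methyl group and the trifluoromethyl group on C9 stand on the same side of the double bond.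

B3LYP-D3(BJ)/def2-SVP, gas phase, for energies, geometries and harmonic frequencies alike; in this class one molecule passes through the saddle point, and both barriers count from the reactant at its lowest located minimum. Zero-point energy is what a molecule's vibrations keep at absolute zero; a barrier takes in its change from starting point to saddle point. A correction of -0.9 kcal/mol leads from 20.8 kcal/mol in electronic energy to 19.9 kcal/mol with zero-point energy. 104 reactions counted for the class: a median correction of -0.5 kcal/mol, four in five between -0.8 kcal/mol and -0.3 kcal/mol. For a further reaction of the class: its electronic barrier less 0.5 kcal/mol, margin 0.3 kcal/mol: enough in at least four of five counted reactions. 20.8 kcal/mol less 0.5 kcal/mol leaves 20.3 kcal/mol; computed: 19.9 kcal/mol; the gap, 0.4 kcal/mol, lies outside the margin.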